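`c1coc([C:9]2=[CH:4][CH:3]=[CH:7][C@H:6]2[SiH3:8])n1`

The reactant is a five-membered carbon ring with two substituents on neighbouring atoms. C6 is the saturated ring carbon: it holds the silyl group, through silicon atom Si8, and one hydrogen, and its ring neighbours are C7 and C9. C9 bears the oxazole ring, attached through the carbon that lies between the oxygen and the nitrogen of that ring, and C9 is doubly bonded to C4. The reaction as drawn is `c1coc([C:9]2=[CH:4][CH:3]=[CH:7][C@H:6]2[SiH3:8])n1>>c1coc([C@@:9]2([SiH3:8])[CH:6]=[CH:7][CH:3]=[CH:4]2)n1`. Comparing the two sides, Si8-C6 breaks and Si8-C9 forms, so the silyl group moves to the ring carbon that bears the oxazole ring, and that carbon becomes the saturated one. C6 keeps its hydrogen. The two ring double bonds change place: C6-C7 rises to a double bond and C4-C3 rises to a double bond, and C9-C4 drops to a single bond and C3-C7 drops to a single bond. The carbon ring stays five-membered on both sides.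

The step drawn here, read from left to right, is a [1,5]-sigmatropic shift of a silyl group around a cyclopentadiene ring.

The saddle point of this step and the minima on both sides were optimised at B3LYP-D3(BJ)/def2-SVP in the gas phase, and every other level named below is a single point on those structures. How high does the saddle point stand above the reactant? What is the energy of the product relative to the reactant? By how much do these numbers differ from level to level?

Unless something else is named, an energy here is an electronic energy at B3LYP-D3(BJ)/def2-SVP in the gas phase, and a barrier is counted from the reactant at its lowest located minimum. For the optimised structures themselves, the calculation finds a barrier in electronic energy above the reactant at its lowest located minimum at B3LYP-D3(BJ)/def2-SVP in the gas phase that comes to 18.0 kcal/mol. The single points open with a barrier in electronic energy above the reactant at its lowest located minimum at M06-2X/6-31G(d)//B3LYP-D3(BJ)/def2-SVP in the gas phase that comes to 15.2 kcal/mol. The next single point shows a barrier in electronic energy above the reactant at its lowest located minimum at M06-2X/6-311+G(d,p)//B3LYP-D3(BJ)/def2-SVP in the gas phase that comes to 15.0 kcal/mol. Then comes a barrier in electronic energy above the reactant at its lowest located minimum at PBE0-D3(BJ)/def2-TZVP//B3LYP-D3(BJ)/def2-SVP in the gas phase that comes to 14.9 kcal/mol. The series closes with a barrier in electronic energy above the reactant at its lowest located minimum at ωB97X-D/def2-TZVP//B3LYP-D3(BJ)/def2-SVP in the gas phase that comes to 16.7 kcal/mol.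

Now the two sides of the step, in the same order of levels. The optimised minima have a reaction energy in electronic energy between the separate, relaxed molecules of the two sides at B3LYP-D3(BJ)/def2-SVP in the gas phase that comes to 9.3 kcal/mol. The single points open with a reaction energy in electronic energy between the separate, relaxed molecules of the two sides at M06-2X/6-31G(d)//B3LYP-D3(BJ)/def2-SVP in the gas phase that comes to 7.4 kcal/mol. Next stands a reaction energy in electronic energy between the separate, relaxed molecules of the two sides at M06-2X/6-311+G(d,p)//B3LYP-D3(BJ)/def2-SVP in the gas phase that comes to 6.8 kcal/mol. Then comes a reaction energy in electronic energy between the separate, relaxed molecules of the two sides at PBE0-D3(BJ)/def2-TZVP//B3LYP-D3(BJ)/def2-SVP in the gas phase that comes to 8.6 kcal/mol. The series closes with a reaction energy in electronic energy between the separate, relaxed molecules of the two sides at ωB97X-D/def2-TZVP//B3LYP-D3(BJ)/def2-SVP in the gas phase that comes to 7.7 kcal/mol.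

What remains is the shift of each barrier against the level at which the structures were optimised, again in the same order. In electronic energy in the gas phase, the change from B3LYP-D3(BJ)/def2-SVP to M06-2X/6-31G(d)//B3LYP-D3(BJ)/def2-SVP lowers the barrier, counted from the reactant at its lowest located minimum, by 2.8 kcal/mol. In electronic energy in the gas phase, the change from B3LYP-D3(BJ)/def2-SVP to M06-2X/6-311+G(d,p)//B3LYP-D3(BJ)/def2-SVP lowers the barrier, counted from the reactant at its lowest located minimum, by 3.0 kcal/mol. In electronic energy in the gas phase, the change from B3LYP-D3(BJ)/def2-SVP to PBE0-D3(BJ)/def2-TZVP//B3LYP-D3(BJ)/def2-SVP lowers the barrier, counted from the reactant at its lowest located minimum, by 3.1 kcal/mol. In electronic energy in the gas phase, the change from B3LYP-D3(BJ)/def2-SVP to ωB97X-D/def2-TZVP//B3LYP-D3(BJ)/def2-SVP lowers the barrier, counted from the reactant at its lowest located minimum, by 1.3 kcal/mol.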